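The reactant `C/[CH:4]=[CH:8]\[CH2:5][O:9]/[CH:1]=[CH:6]/C#N` is an ether. On one side of O9 stands a vinyl unit, C1 and C6, and C6 carries a cyano group. On the other side stands an allyl unit: the methylene carbon C5, then C8, then C4, which bears a methyl group. The alkene between C8 and C4 is drawn cis, the one between C1 and C6 trans.

Which bonds must change to reach the aldehyde `C[C@@H:4]([CH:8]=[CH2:5])[C@@H:6](C#N)[CH:1]=[O:9]`? C6-C4 forms and O9-C5 breaks. C1-O9 rises to a double bond, and so does C5-C8. C6-C1 drops to a single bond, and C8-C4 does likewise. The reacting atoms form a ring of six atoms at the transition state, and its shape in the calculation is a boat.

What would one expect from the structures alone? The forecaster reasoned that a shift of this kind should pass over one transition state, with no intermediate on the way. It reasoned that the cyano group on C6 would let the carbon-oxygen bond give way ahead of the new carbon-carbon bond, so that O9 would become carbonyl-like while the two fragments were still only weakly joined. The forecaster thought the transition state should sit midway, since it expected a release of energy on one hand and a bond between two substituted carbons on the other. The forecaster judged that the boat should cost something extra because of the methyl group on C4, while the cyano group and the pull toward the aldehyde would keep the barrier moderate.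

Two conventions are needed for the walk along the path. On the energies: unless something else is named, an energy here is an electronic energy at B3LYP-D3(BJ)/def2-SVP in the gas phase, and a barrier is counted from the minimum at the reactant end of the path. On the bonds: the bond orders are of Wiberg's kind, in the IAO basis.

Where do the two sigma bonds stand on the way up? Look at the distance from O9 to C5 and at the gap from C6 to C4: 24% into the stretch of the path in which the bonds change, the electronic energy at B3LYP-D3(BJ)/def2-SVP in the gas phase stands at 27.8 kcal/mol above the minimum at the reactant end of the path; C6-C4 is 2.68 Å long (bond order 0.09), O9-C5 is 1.85 Å long (0.55).

How high is the top? The path's own summit corresponds to a barrier in electronic energy above the minimum at the reactant end of the path at B3LYP-D3(BJ)/def2-SVP in the gas phase that comes to 30.7 kcal/mol. A single-point energy on the same geometries yields a barrier in electronic energy above the minimum at the reactant end of the path at ωB97M-V/def2-TZVP//B3LYP-D3(BJ)/def2-SVP in the gas phase that comes to 36.9 kcal/mol. As to the height, the blind forecast of 30.0 kcal/mol for the barrier in electronic energy above the minimum at the reactant end of the path at B3LYP-D3(BJ)/def2-SVP in the gas phase was 0.7 kcal/mol too low, which counts as a hit.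

Where along the stretch does this summit lie? The transition state lies at 41% of the stretch of the path in which the bonds change. Regarding its position, the blind forecast that the transition state would be central holds: judged by how far the bond changes have come, the transition state is central.

Do the two bonds change together or one after the other? O9-C5 is half changed at 30% of the stretch of the path in which the bonds change, and C6-C4 is half changed at 64% of that stretch. The blind forecast that O9-C5 would change before C6-C4 along the path holds: along the path C6-C4 lags behind O9-C5.

What is left to do near the product end? The same two distances are the ones to inspect: 96% into the stretch of the path in which the bonds change, the electronic energy at B3LYP-D3(BJ)/def2-SVP in the gas phase stands at 9.7 kcal/mol above the minimum at the reactant end of the path; C6-C4 is 1.79 Å long (bond order 0.82), O9-C5 is 2.55 Å long (0.02).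

Is there any pause between the two ends? For the shape of the profile, the blind forecast that the path would run in one stage holds: the path has a single stage.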